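`C[Si-:9](C)[S@H+:1]CCc1ccc(Cl)cc1`

On the silicon atom Si9 of the reactant sit two methyl groups and the sulfur atom S1, and Si9 carries a formal negative charge. S1 carries a formal positive charge and bears the hydrogen H1 and a chain of two methylene groups, which ends in a benzene ring with a chlorine atom para to the chain: `C[Si-:9](C)[S@H+:1]CCc1ccc(Cl)cc1>>C[SiH:9](C)[S:1]CCc1ccc(Cl)cc1`. As drawn, from left to right, this step is a shift of a hydrogen from sulfur to silicon in the Lewis adduct of a silylene with a single thiol molecule, the second half of the insertion into the S-H bond, computed in the gas phase. Reactant and product are each a single molecule of the same composition. The S1-H1 bond breaks and the new Si9-H1 bond forms, both at the same hydrogen. In the product Si9 has four bonds, to the two methyl carbons, to S1 and to the former H1, and it bears no formal charge. S1 has two bonds there, to Si9 and to the methylene carbon of the chain, and it too bears no formal charge. The product is a silane with one hydrogen on silicon, and its sulfur links silicon to carbon. The zero of every barrier is the reactant at its lowest located minimum; all barriers rest on electronic energies from B3LYP-D3(BJ)/def2-SVP; the structures are the gas-phase ones throughout, and a solvent model is laid on them in single-point calculations. In the gas phase this step's barrier is 9.6 kcal/mol; in a conductor-like polarizable continuum model of acetonitrile it is 12.6 kcal/mol, and the shift is +3.0 kcal/mol. In the class as counted, 141 steps, the median of the shifts is +3.7 kcal/mol, and +2.8 kcal/mol to +4.6 kcal/mol is the span of eight in ten; this step, itself counted, lies within that span. Turning to a further step of this class, its barrier in the gas phase plus 3.7 kcal/mol stands for the one in the conductor-like model of acetonitrile; the margin on that is 0.9 kcal/mol (so far does the span reach from its median); the margin tells how well the one medium's barrier can stand in for the other's, nothing on the continuum model's accuracy. This step's barrier by the rule is 9.6 kcal/mol plus 3.7 kcal/mol, which is 13.3 kcal/mol, beside 12.6 kcal/mol computed in the conductor-like model of acetonitrile, and that leaves 0.7 kcal/mol, inside the margin; without the 3.7 kcal/mol of the rule the gap is 3.0 kcal/mol.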